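Reading `CCOC(=O)/[CH:1]=[CH:2]/[CH2:9][CH2:8]/[CH:6]=[CH:7]/C` from the ester end: the ethyl ester group sits on C1, and C1 carries one hydrogen besides. C1 is double-bonded to C2, which bears one hydrogen and links to the methylene carbon C9. C9 is bonded to a second methylene carbon, C8, and neither of the two carries a substituent. C8 is attached to C6, C6 is double-bonded to C7, and C7 bears the methyl group and one hydrogen. The molecule is an unbranched chain of eight carbons, counting the ester carbon, with the ethyl group on oxygen at one end. Both double bonds are drawn trans. The reacting carbons run C1, C2, C9, C8, C6, C7, with the ester group on one terminus of that stretch and the methyl group on the other; C2, C9, C8 and C6 carry hydrogen alone.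

Now what happens at them. C7-C1 forms, joining the two termini, and C8-C9 breaks, cutting the chain at its centre. In the same step C6-C8 rises to a double bond and C9-C2 rises to a double bond, and C7-C6 drops to a single bond and C2-C1 drops to a single bond. At the transition state the reacting atoms form a ring of six atoms.

The product is `[CH2:9]=[CH:2][C@H:1](C(=O)OCC)[C@@H:7](C)[CH:6]=[CH2:8]`, a branched isomer of the reactant. The ester group stays on C1 and the methyl group stays on C7, and these two carbons are now neighbours, each with one hydrogen. C1 also carries a vinyl group made of C2 and C9; C7 carries a vinyl group made of C6 and C8. C9 and C8, once the methylene carbons in the middle of the chain, are now the methylene ends of those vinyl groups. C1 and C7 are drawn as adjacent stereocentres, each with a defined configuration.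

As drawn, this reaction is a Cope rearrangement; a card of that class is counted over 36 such reactions that we have computed ourselves, each with a path that joins its two ends; all of them are computed here along the path that passes through a chair-shaped saddle point, and start from a 1,6-disubstituted 1,5-diene. At ωB97M-V/def2-TZVP//B3LYP-D3(BJ)/def2-SVP in the gas phase, all energies are electronic; a barrier counts from the minimum at the reactant end of the path. Eight of ten barriers of the card lie between 38.3 kcal/mol and 41.6 kcal/mol; the median is 39.5 kcal/mol. As an estimate for a member left out, the median of the others has a mean absolute error of 1.0 kcal/mol; for 86% of the members it lies within two kcal/mol. The card's estimate for this reaction, made without it, comes to 39.5 kcal/mol. Its calculated barrier is 38.5 kcal/mol. Against the card's middle eight tenths this barrier lies inside the span. At 1.0 kcal/mol too high, the estimate's miss is about as large as the card's mean error of 1.0 kcal/mol. At the saddle point, C7-C1: between 2.11 Å and 2.17 Å in eight of ten of the card's reactions, 2.15 Å by the card's estimate, 2.16 Å in the calculation; C8-C9: between 2.16 Å and 2.28 Å in eight of ten of the card's reactions, 2.23 Å by the card's estimate, 2.24 Å in the calculation. As judged by how far its bonds have changed, the saddle point is central.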